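The frontier orbitals of the two molecules open the analysis of `O=[C:9]=[C:7](F)F.CC[C:4]#[C:8]F>>CC[C:4]1=[C:8](F)[C:9](=O)[C:7]1(F)F`. Partner A is `O=[C:9]=[C:7](F)F`, which bears C7 and C9, and partner B is `CC[C:4]#[C:8]F`, which bears C4 and C8. As drawn, from left to right, this step is a [2+2] cycloaddition of a ketene with an alkyne to a cyclobutenone. For partner A, the calculation finds the HOMO of partner A at -6.6 eV at B3LYP-D3(BJ)/def2-SVP and the LUMO of partner A at -2.8 eV at B3LYP-D3(BJ)/def2-SVP. Partner B has the HOMO of partner B at -7.2 eV at B3LYP-D3(BJ)/def2-SVP and the LUMO of partner B at 1.3 eV at B3LYP-D3(BJ)/def2-SVP. Which filled orbital lies closer to which empty one, and which partner gives electrons to the other? The gap from the HOMO of partner B to the LUMO of partner A at B3LYP-D3(BJ)/def2-SVP, 4.5 eV, is smaller than the gap from the HOMO of partner A to the LUMO of partner B at B3LYP-D3(BJ)/def2-SVP, 7.8 eV. Does charge move along that pair of orbitals on the way to the saddle point? By bond order is meant the Wiberg bond order in the IAO basis, by charge the IAO charge, at B3LYP-D3(BJ)/def2-SVP. In the optimised structure, partner B has given up 0.19 e of charge at the transition state.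

The drawn structures state what has to change. C7 carries two fluorine atoms, and C9 carries the oxygen atom. C4 carries the ethyl group, and C8 carries a fluorine atom. Two bonds form: C7-C4 and C9-C8. C7-C9 drops to a single bond, and C8-C4 goes from a triple to a double bond. The product contains a ring of four carbon atoms. Do the two new bonds grow in step, or has one of them come further at the saddle point? The geometry there has C7-C4 at 2.87 Å and C9-C8 at 2.04 Å at the transition state. The bond orders give the same comparison: the bond order of C7-C4 at the transition state, 0.06, is smaller than that of C9-C8, 0.29. In terms of progress, C7-C4 has covered 6% of the way to its product bond order at the transition state, and C9-C8 has covered 28% of the way to its product bond order. Along the whole route, along the path C7-C4 lags behind C9-C8. Does a minimum separate the formation of these bonds? The path runs in two stages through a single transition state, with no minimum between them. Where does that single saddle point lie between the two ends? The saddle point is early, and the two forming bonds have made 17% of their change in bond order on average at the transition state.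

How high is the climb to this structure? Unless something else is named, barriers are counted from the separated molecules and given in electronic energy, in the gas phase, at ωB97X-D/def2-TZVP//B3LYP-D3(BJ)/def2-SVP. On that footing, the step has a barrier of 7.6 kcal/mol in electronic energy above the separated molecules at ωB97X-D/def2-TZVP//B3LYP-D3(BJ)/def2-SVP in the gas phase. What does each partner pay to take on its shape at the saddle point? The electronic distortion energy of partner B at B3LYP-D3(BJ)/def2-SVP in the gas phase, 3.3 kcal/mol, is smaller than that of partner A, 11.5 kcal/mol. Against this cost stands an electronic interaction energy of -12.8 kcal/mol between the two distorted partners at the transition state at B3LYP-D3(BJ)/def2-SVP in the gas phase. Where does the step end? It closes with a reaction energy of -88.7 kcal/mol in electronic energy between the separate, relaxed molecules of the two sides at ωB97X-D/def2-TZVP//B3LYP-D3(BJ)/def2-SVP in the gas phase.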